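What does this step do to the phenyl ring, and how high does the path climb: `CCC/[C:9](=[N:6]\C)[O:7][c:2]1ccccc1>>CCC[C:9]([N:6](C)[c:2]1ccccc1)=[O:7]`?

Let us take it slowly, starting with what sits around the reacting atoms. C9 carries a propyl chain, a double bond to N6 and a single bond to O7. N6 bears a methyl group. O7 holds the phenyl ring through the ring carbon C2. On the right-hand side of the arrow, C2 sits on N6 instead. So C2-N6 forms and C2-O7 breaks, while O7-C9 rises to a double bond and C9-N6 drops to a single bond. As drawn, from left to right, this step is a Chapman rearrangement.

From the structures alone, one would expect the lone pair on N6 to attack C2 across a four-membered cyclic arrangement. The forecaster reasoned that this arrangement would be costly. It argued that the plain phenyl ring would have no electron-withdrawing groups to help, and that N6 would be only a modest nucleophile. It concluded that the step would be an expensive one. The forecaster thought that N6 should reach C2 before O7 would let go, because the ring could take on the extra bond for a while. It pictured a path that would run in two stages. It judged that the transition state would be central.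

Now to the path itself. The level is B3LYP-D3(BJ)/def2-SVP in the gas phase and the energies are given in electronic energy, unless something else is named; a barrier is counted from the minimum at the reactant end of the path. The bond orders are of Wiberg's kind, in the IAO basis.

Keep your eye on C2 and its two partners, N6 and O7: 26% into the stretch of the path in which the bonds change, the electronic energy at B3LYP-D3(BJ)/def2-SVP in the gas phase stands at 33.5 kcal/mol above the minimum at the reactant end of the path; C2-N6 is 2.00 Å long (bond order 0.24), C2-O7 is 1.54 Å long (0.80).

Where does the transition state lie? The transition state lies at 44% of the stretch of the path in which the bonds change. As for that position, the blind forecast that the transition state would be central holds: the two forming and breaking bonds have made 46% of their change in bond order at the transition state, on average: by that measure (under 40% early, over 60% late) it is central; where it lies on the way, in per cent of the stretch, is another measure.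

How high is the climb? The calculation arrives at a barrier in electronic energy above the minimum at the reactant end of the path at ωB97M-V/def2-TZVP//B3LYP-D3(BJ)/def2-SVP in the gas phase that comes to 41.1 kcal/mol. Beside it stands a barrier in electronic energy above the minimum at the reactant end of the path at B3LYP-D3(BJ)/def2-SVP in the gas phase that comes to 40.6 kcal/mol. The blind forecast of 38.0 kcal/mol for the barrier in electronic energy above the minimum at the reactant end of the path at B3LYP-D3(BJ)/def2-SVP in the gas phase was 2.6 kcal/mol too low.

Do C2-N6 and C2-O7 change together or one after the other? C2-N6 reaches half of its change at 44% of the stretch of the path in which the bonds change, and C2-O7 reaches half of its change at 48% of that stretch. The blind forecast that C2-N6 would change before C2-O7 along the path stays open: the calculation does not settle it. On the shape of the profile, the forecast that the path would run in two stages does not hold: the path has a single stage.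

Look once more at the atoms around C2: 98% into the stretch of the path in which the bonds change, the electronic energy at B3LYP-D3(BJ)/def2-SVP in the gas phase stands at 1.4 kcal/mol below the minimum at the reactant end of the path; C2-N6 is 1.47 Å long (bond order 0.95), C2-O7 is 2.29 Å long (0.03). At 98% of that stretch the path is not yet at its end: the energy there lies 17.8 kcal/mol above the minimum at the product end of the path. The whole step carries a -19.2 kcal/mol reaction energy in electronic energy between the minima at the two ends of the path at B3LYP-D3(BJ)/def2-SVP in the gas phase.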